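The bonds that have to be made and broken are read from the reaction as drawn: `FC(F)(F)[C:5]1=[C:6](C(F)(F)F)[C@:2]2(c3ccc(Br)cc3)O[C@H:9]1[CH:3]=[CH:8]2>>FC(F)(F)[c:5]1[c:6](C(F)(F)F)[c:2](-c2ccc(Br)cc2)o[cH:9]1.[CH:8]#[CH:3]`. The step drawn here, read from left to right, is a retro-Diels-Alder loss of an alkyne from a 7-oxanorbornadiene to a furan. Two bonds break, C2-C8 and C9-C3, and no two atoms that are separate on the left are joined by a new bond on the right. The reactant is bicyclic: a six-membered carbon ring, running C2, C6, C5, C9, C3, C8, is spanned by an oxygen bridge between C2 and C9. This ring holds two double bonds, C6-C5 and C3-C8. The bridgehead C2 carries a para-bromophenyl group, and the bridgehead C9 carries one hydrogen. C5 and C6 each bear a trifluoromethyl group, while C3 and C8 each bear one hydrogen. The two-carbon unit C3-C8 links C2 to C9 in the reactant and departs as the smaller product, acetylene. The other product is a furan with a para-bromophenyl group and two trifluoromethyl groups, its five-membered ring made up of the oxygen, C2, C6, C5 and C9. Written with alternating bonds, this ring has its double bonds at C2-C6 and C5-C9, both of which are single bonds in the reactant. Each of these two rises to a double bond. C6-C5 drops to a single bond. C3-C8 rises to a triple bond.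

One set of geometries, optimised at B3LYP-D3(BJ)/def2-SVP, serves both levels; each reaction energy is taken between the separate, relaxed molecules of the two sides; the energies are electronic, in the gas phase. For this step the calculation gives a reaction energy of 4.6 kcal/mol at B3LYP/def2-SVP and of 11.9 kcal/mol at B3LYP-D3(BJ)/def2-SVP, a shift of +7.3 kcal/mol. For this class (242 counted steps), shifts run from +5.5 kcal/mol to +10.2 kcal/mol in eight cases of ten, with a median of +7.0 kcal/mol; among those counted, this step lies inside that span. As to a further step of the class, its reaction energy at B3LYP/def2-SVP plus 7.0 kcal/mol stands for the one at B3LYP-D3(BJ)/def2-SVP, usually to within 3.2 kcal/mol (how far the span above reaches from its median); that margin is on the change of level alone. Applied to this step, the rule turns 4.6 kcal/mol into 11.6 kcal/mol (plus 7.0 kcal/mol); the value computed at B3LYP-D3(BJ)/def2-SVP is 11.9 kcal/mol, 0.3 kcal/mol away, inside the margin.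

How often such an estimate holds was counted on some computed cases of the class; for further cases it may hold less often.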